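Start from the reactant as drawn, `[H]/N=[C:7](/[CH:6]=[C:1](/N)O)[CH3:4]`. C7 is an imine carbon: it is doubly bonded to a nitrogen that bears a hydrogen, and it carries the methyl carbon C4. Its other neighbour is C6, which bears one hydrogen and is doubly bonded to C1. On C1 sit an amino group and a hydroxyl group.

What must happen to reach `N=[C:7]=[CH:6][C:1](N)(O)[CH3:4]`? The methyl group moves along the three-carbon chain. C4-C7 breaks and C4-C1 forms. C1-C6 drops to a single bond, and C7-C6 rises to a double bond. C7 then stands between two double bonds, and C1 is saturated, with methyl, amino and hydroxyl groups on it. The reacting atoms C4, C7, C6 and C1 make up a ring of four atoms at the transition state.

What would one expect from the structures alone? The forecaster reasoned that a saturated carbon sliding across an allyl unit could not stay favourably bonded at the midpoint. It pictured the methyl group as almost detached there, like a radical kept next to a conjugated radical partner. The forecaster argued that a plain methyl group has nothing to stabilise it, and it thought that the amino and hydroxyl groups would open no cheaper ionic route. It also expected the product to give up the conjugation of the reactant, so the climb should be very costly. The forecaster thought that the methyl group would have to be loosened from C7 before it could reach C1. Both events should still belong to one continuous motion with no intermediate. The forecaster judged the position of the saddle point from the energy balance and the stretched geometry, and its guess was central.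

Two conventions are needed for the walk along the path. On energies, barriers are counted from the minimum at the reactant end of the path; unless something else is named they are given in electronic energy, in the gas phase, at B3LYP-D3(BJ)/def2-SVP. On bonding, by bond order is meant the Wiberg bond order in the IAO basis, by charge the IAO charge.

Where does the methyl carbon stand at the start of the stretch? The thing to look at is its distance to each of its two partners: at 4% of the stretch of the path in which the bonds change the electronic energy at B3LYP-D3(BJ)/def2-SVP in the gas phase is 50.6 kcal/mol above the minimum at the reactant end of the path, with C4-C1 at 2.50 Å (bond order 0.02), C4-C7 at 1.77 Å (0.89).

The next place to look is close to the top of the profile, again at C4 and its two partners. There, at 49% of that stretch the energy is 79.1 kcal/mol, with C4-C1 at 2.23 Å (bond order 0.39), C4-C7 at 2.16 Å (0.32).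

How high is the top itself? The path culminates in a barrier of 79.6 kcal/mol in electronic energy above the minimum at the reactant end of the path at B3LYP-D3(BJ)/def2-SVP in the gas phase. A single-point energy on the same geometries yields a barrier of 81.8 kcal/mol in electronic energy above the minimum at the reactant end of the path at ωB97M-V/def2-TZVP//B3LYP-D3(BJ)/def2-SVP in the gas phase. Against these figures, the blind forecast of 63.0 kcal/mol for the barrier in electronic energy above the minimum at the reactant end of the path at B3LYP-D3(BJ)/def2-SVP in the gas phase was 16.6 kcal/mol too low.

Where along the bond changes does the saddle point lie? The blind forecast that the transition state would be central holds: judged by how far the bond changes have come, the transition state is central.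

Is there a pause anywhere on the way? As for the shape of the path, the forecast that the path would run in one stage holds: along the path the bonds change in one stage.

That leaves the sequence of the two bonds to C4: the forecast that C4-C7 would change before C4-C1 along the path has the numbers leaning in its favour: they put the breaking of C4-C7 ahead, though not by enough on every measure for a firm call.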